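Student: This sulfur ring gives off sulfur dioxide and leaves a diene; what does the path of that step look like, and how high does it go?

Tutor: Start at the reactant end of the path, with the ring whole and every bond as drawn. The step reads `O=[S@@:4]1[CH2:5][CH:6]=[CH:9][C@@H:1](c2ccc(F)cc2)[O:3]1>>O=[S:4]=[O:3].Fc1ccc(/[CH:1]=[CH:9]\[CH:6]=[CH2:5])cc1`. The step drawn here, read from left to right, is a retro-hetero-Diels-Alder loss of sulfur dioxide from a sultine to a diene.

Count the ring on the left: S4, O3, C1, C9, C6 and C5 make six atoms. S4 carries a second oxygen outside the ring and is bonded to O3 and to C5. C1 carries the fluorophenyl group and is bonded to O3 and to C9. The ring's carbon-carbon double bond lies between C6 and C9. On the right, S4 and O3 have left with that outer oxygen as sulfur dioxide, and C1, C9, C6 and C5 form the chain of the diene, with the fluorophenyl group on C1.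

Reading the two sides against each other, two bonds break: C5-S4 and C1-O3. C6-C9 drops to a single bond. C5-C6 and C9-C1 each rise to a double bond, and O3-S4 rises to a double bond as well.

Some terms come next: the level is B3LYP-D3(BJ)/def2-SVP in the gas phase and the energies are given in electronic energy, unless something else is named; a barrier is counted from the minimum at the reactant end of the path. Also, by bond order is meant the Wiberg bond order in the IAO basis, by charge the IAO charge.

Now go to C5-S4 and C1-O3 on the path itself. How long are they at a point on the way to the transition state? 25% into the stretch of the path in which the bonds change, the electronic energy at B3LYP-D3(BJ)/def2-SVP in the gas phase stands at 14.2 kcal/mol above the minimum at the reactant end of the path; C5-S4 is 2.06 Å long (bond order 0.65), C1-O3 is 1.72 Å long (0.68).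

Where does the transition state lie on that stretch? The transition state comes at 45% of the stretch of the path in which the bonds change. And how far have the bond changes come there? Judged by how far the bond changes have come at the transition state, 56% on average (under 40% early, over 60% late), the transition state is central; the per cent of the stretch says where it lies on the way, which is another measure. Along the path the bonds change in one stage. At the transition state the reacting atoms form a ring of six atoms, and the shape is endo.

How high does the path go at that transition state? The calculation gives a barrier in electronic energy above the minimum at the reactant end of the path at B3LYP-D3(BJ)/def2-SVP in the gas phase that comes to 19.9 kcal/mol. Beside it stands a barrier in electronic energy above the minimum at the reactant end of the path at ωB97M-V/def2-TZVP//B3LYP-D3(BJ)/def2-SVP in the gas phase that comes to 25.7 kcal/mol.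

Then look again at C5-S4 and C1-O3: 97% into the stretch of the path in which the bonds change, the electronic energy at B3LYP-D3(BJ)/def2-SVP in the gas phase stands at 11.0 kcal/mol above the minimum at the reactant end of the path; C5-S4 is 2.73 Å long (bond order 0.10), C1-O3 is 2.60 Å long (0.04).

The point at 97% of that stretch is not the path's end: its energy stands 2.8 kcal/mol above the minimum at the product end of the path. For the whole step, the calculation finds a reaction energy in electronic energy between the minima at the two ends of the path at B3LYP-D3(BJ)/def2-SVP in the gas phase that comes to 8.2 kcal/mol.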